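What can be trusted before any number arrives? Only the drawing, so start there: `[H]/N=[C:9](\[O:1]C)[CH:5](C)[C:4]#N`. C9 is the imine carbon, doubly bonded to a nitrogen that bears one hydrogen. C9 also holds O1, the oxygen of a methoxy group, and it is bonded to C5. C5 carries a methyl group, a hydrogen and the cyano carbon C4, which is triply bonded to its own nitrogen.

The products are `C[CH:5]=[C:9]=N` and `C[O:1][C:4]#N`. Reading one side against the other gives the list of changes. O1-C4 forms. C5-C4 breaks. C9-O1 breaks. C5-C9, drawn single in the reactant, rises to a double bond in the first product. The methoxy oxygen thus leaves C9 and ends on the cyano carbon, and the cyano carbon leaves C5. The reacting atoms O1, C9, C5 and C4 form a ring of four atoms at the transition state.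

The drawing leaves three things open. Where on the path does the transition state lie? Do the two breaking bonds and the new bond change as one event or in sequence? How high is the barrier?

Two conventions have to be fixed, or the numbers mean nothing. On the bonds, by bond order is meant the Wiberg bond order in the IAO basis, by charge the IAO charge. On the energies, energies are given in electronic energy at B3LYP-D3(BJ)/def2-SVP in the gas phase, unless something else is named, and a barrier is counted from the minimum at the reactant end of the path.

Now to the reactant end of the path. What needs to be known there is the distance between O1 and C4, and whether the two bonds that must break still stand as single bonds. The calculation gives the answer: at 3% of the stretch of the path in which the bonds change the electronic energy at B3LYP-D3(BJ)/def2-SVP in the gas phase is 37.7 kcal/mol above the minimum at the reactant end of the path, with O1-C4 at 2.06 Å (bond order 0.09), C5-C4 at 1.47 Å (1.01), C9-O1 at 1.44 Å (0.96).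

The next thing to check is the top of the path, with the same three bonds under watch. As for its place, the transition state comes at 46% of the stretch of the path in which the bonds change. In the calculation, at 46% of the stretch of the path in which the bonds change the electronic energy at B3LYP-D3(BJ)/def2-SVP in the gas phase is 80.3 kcal/mol above the minimum at the reactant end of the path, with O1-C4 at 1.54 Å (bond order 0.67), C5-C4 at 1.58 Å (0.81), C9-O1 at 2.02 Å (0.30).

Does the cyano carbon let go of C5 while the oxygen is arriving, or on its own schedule? According to the calculation, along the path O1-C4 changes before C5-C4. For the other breaking bond, along the path C5-C4 lags behind C9-O1.

That leaves the height. The calculation gives an 80.3 kcal/mol barrier in electronic energy above the minimum at the reactant end of the path at B3LYP-D3(BJ)/def2-SVP in the gas phase. How does a second method on the same geometry rate this climb? It gives an 85.7 kcal/mol barrier in electronic energy above the minimum at the reactant end of the path at ωB97M-V/def2-TZVP//B3LYP-D3(BJ)/def2-SVP in the gas phase.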